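`O=[N+]([O-])c1cccc([C:6]2=[C:4](C(F)(F)F)[CH2:9][C:3](=[O:1])[CH2:2]2)c1`

When a five-membered ring ketone loses carbon monoxide, what does the group on C6 change in the barrier and in the two bonds that break?

All four members run one reaction, drawn here for the 3-nitrophenyl member: `O=[N+]([O-])c1cccc([C:6]2=[C:4](C(F)(F)F)[CH2:9][C:3](=[O:1])[CH2:2]2)c1>>[O+:1]#[C-:3].O=[N+]([O-])c1cccc([C:6](=[CH2:2])[C:4](C(F)(F)F)=[CH2:9])c1`. The ring consists of C2, C3, C9, C4 and C6, with the carbonyl group at C3 and the ring double bond between C4 and C6. C2-C3 and C9-C3 break in the same step, and C3 leaves with O1 as carbon monoxide, with C3-O1 rising from a double to a triple bond. C2-C6 rises to a double bond. C4-C9 rises to a double bond as well. C6-C4 drops to a single bond, and an open diene remains. No new sigma bond is drawn anywhere in this reaction.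

The trifluoromethyl group stands on C4 in every member, and the varied group stands on C6. C2 is bonded to C6 and C9 is bonded to C4, so the two breaking bonds have different neighbours as drawn. C6 lies two bonds away from C3.

What sits on C6 differs as follows. In `[O:1]=[C:3]1[CH2:2][C:6](c2cccc([N+](=O)[O-])c2)=[C:4](C(F)(F)F)[CH2:9]1` it carries a benzene ring with one nitro group meta to the point of attachment. In `[O:1]=[C:3]1[CH2:2][C:6](c2cc(F)cc(F)c2)=[C:4](C(F)(F)F)[CH2:9]1` it carries a benzene ring with two fluorine atoms, both meta to that point. In `[O:1]=[C:3]1[CH2:2][C:6](c2ncco2)=[C:4](C(F)(F)F)[CH2:9]1` it carries a five-membered oxazole ring, attached through the carbon between the ring nitrogen and the ring oxygen. In `[O:1]=[C:3]1[CH2:2][C:6](Br)=[C:4](C(F)(F)F)[CH2:9]1` it carries a single bromine atom. By what is drawn on C6, the members form three groups: two benzene rings, one oxazole ring, one bromine atom.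

How high is the climb for these groups? For the energies, the level is ωB97M-V/def2-TZVP//B3LYP-D3(BJ)/def2-SVP in the gas phase and the energies are given in electronic energy, unless something else is named; a barrier is counted from the reactant at its lowest located minimum. Within the pair that carries a benzene ring, the barrier in electronic energy above the reactant at its lowest located minimum at ωB97M-V/def2-TZVP//B3LYP-D3(BJ)/def2-SVP in the gas phase for the 3-nitrophenyl member, 56.0 kcal/mol, and that for the 3,5-difluorophenyl member, 55.9 kcal/mol, are about the same. For the other pair, the barrier in electronic energy above the reactant at its lowest located minimum at ωB97M-V/def2-TZVP//B3LYP-D3(BJ)/def2-SVP in the gas phase for the oxazol-2-yl member, 57.1 kcal/mol, and that for the bromo member, 56.4 kcal/mol, are about the same. Over the whole series the calculation gives a range of 1.2 kcal/mol between the lowest and the highest value of the barrier in electronic energy above the reactant at its lowest located minimum at ωB97M-V/def2-TZVP//B3LYP-D3(BJ)/def2-SVP in the gas phase in the series.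

What else changes from member to member? Take the reaction energies, one member at a time. The calculation arrives at a reaction energy for the 3-nitrophenyl member of 25.6 kcal/mol in electronic energy between the separate, relaxed molecules of the two sides at ωB97M-V/def2-TZVP//B3LYP-D3(BJ)/def2-SVP in the gas phase. Next comes a reaction energy for the 3,5-difluorophenyl member of 25.3 kcal/mol in electronic energy between the separate, relaxed molecules of the two sides at ωB97M-V/def2-TZVP//B3LYP-D3(BJ)/def2-SVP in the gas phase. Beside these stands a reaction energy for the oxazol-2-yl member of 27.4 kcal/mol in electronic energy between the separate, relaxed molecules of the two sides at ωB97M-V/def2-TZVP//B3LYP-D3(BJ)/def2-SVP in the gas phase. The remaining member has a reaction energy for the bromo member of 24.4 kcal/mol in electronic energy between the separate, relaxed molecules of the two sides at ωB97M-V/def2-TZVP//B3LYP-D3(BJ)/def2-SVP in the gas phase.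

Now the saddle point itself, and the bond on the side of the trifluoromethyl group. In rising order of the length of C9-C3 at the transition state: the bromo member, 2.11 Å, and the 3,5-difluorophenyl member, 2.13 Å, and the 3-nitrophenyl member, 2.13 Å, about the same; the oxazol-2-yl member, 2.19 Å. What does its partner on the side of the varied group look like within each member? Here C2-C3 at the transition state of the 3-nitrophenyl member, 2.13 Å, and C9-C3, 2.13 Å, are about the same, and C2-C3 at the transition state of the 3,5-difluorophenyl member, 2.12 Å, and C9-C3, 2.13 Å, are about the same. In the remaining pair, C9-C3 at the transition state of the bromo member, 2.11 Å, is shorter than C2-C3, 2.16 Å, and C9-C3 at the transition state of the oxazol-2-yl member, 2.19 Å, is longer than C2-C3, 2.09 Å.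

Lengths leave one question open: how evenly do the two bonds change? The bond orders are of Wiberg's kind, in the IAO basis, at B3LYP-D3(BJ)/def2-SVP. For the benzene-ring pair the optimised structures have a synchronicity of 1.00 at the transition state of the 3-nitrophenyl member and a synchronicity of 1.00 at the transition state of the 3,5-difluorophenyl member. For the other pair they have a synchronicity of 0.95 at the transition state of the oxazol-2-yl member and a synchronicity of 0.97 at the transition state of the bromo member. Bond by bond, at the transition state of the 3-nitrophenyl member, C2-C3 and C9-C3 are about equally far along, and at the transition state of the 3,5-difluorophenyl member, C2-C3 and C9-C3 are about equally far along. The same question for the bromine atom on C6 has this answer: at the transition state of the bromo member, C2-C3 and C9-C3 are about equally far along.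

How much of the change has taken place at the saddle point? Here on average the two breaking bonds stand at 59% of their change in bond order at the transition state of the 3-nitrophenyl member, and on average the two breaking bonds stand at 58% of their change in bond order at the transition state of the 3,5-difluorophenyl member. Likewise on average the two breaking bonds stand at 60% of their change in bond order at the transition state of the oxazol-2-yl member, and on average the two breaking bonds stand at 59% of their change in bond order at the transition state of the bromo member. As for its place on the path, the transition state is central in all four members.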